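`COc1ccc(/[CH:5]=[CH:6]/[CH2:9][B:3](Cl)Cl)cc1>>COc1ccc([C@@H:5]([CH:6]=[CH2:9])[B:3](Cl)Cl)cc1`

`N#CC/[CH:5]=[CH:6]/[CH2:9][B:3](Cl)Cl>>N#CC[C@H:5]([CH:6]=[CH2:9])[B:3](Cl)Cl`

Taken from left to right as drawn, each of the two reactions is a 1,3-borotropic shift of an allylboron compound.

The 4-methoxyphenyl member and the cyanomethyl member differ in a single group, the one on C5: a 4-methoxyphenyl ring in the former, a cyanomethyl group in the latter. On the left-hand side of each reaction, B3 carries two chlorine atoms and is bonded to the methylene carbon C9; C9 is bonded to C6, and a double bond joins C6 to C5. On the right-hand side, B3 with its two chlorine atoms is bonded to C5, and C6 and C9 make up a vinyl group attached to C5. In both members, B3-C5 forms and B3-C9 breaks. C6-C5 drops to a single bond, and C9-C6 rises to a double bond. The changed group is bonded directly to C5 on both sides, an atom whose bonds change: on the left-hand side C5 is a carbon of the double bond, and on the right-hand side it is the carbon bearing B3. In the 4-methoxyphenyl member a ring carbon is the point of attachment, and the methoxy group stands para to it, further off. In the cyanomethyl member a methylene carbon is the point of attachment, and the cyano group stands on that methylene, further off.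

Which member has the lower, that is the more negative, reaction energy is said only for differences above 1.0 kcal/mol; right-hand side less left-hand side, taken between the reactant and the product, each at its lowest located minimum: that is either member's reaction energy; the four reaction energies are computed at B3LYP-D3(BJ)/def2-SVP for the gas phase; the structures of reactants and products were optimised once, at B3LYP-D3(BJ)/def2-SVP, and their harmonic frequencies come from that level too; in the free energies the temperature is 298.15 K and each molecule is an ideal gas at 1 atm. The 4-methoxyphenyl member's reaction energy in electronic energy amounts to 6.3 kcal/mol, the cyanomethyl member's to 1.7 kcal/mol: a difference of 4.6 kcal/mol, and the cyanomethyl member lies lower. For the reaction energy in free energy the calculation returns 6.5 kcal/mol for the 4-methoxyphenyl member and 2.8 kcal/mol for the cyanomethyl member, so that the cyanomethyl member lies 3.7 kcal/mol lower. The difference, the cyanomethyl member's reaction energy less the 4-methoxyphenyl member's, is what a formal exchange would cost or give: the cyanomethyl member's reaction forwards together with the 4-methoxyphenyl member's backwards. On going from electronic energy to free energy the reaction energy of the 4-methoxyphenyl member shifts by +0.2 kcal/mol, the one of the cyanomethyl member by +1.1 kcal/mol; that takes the difference from -4.6 kcal/mol to -3.7 kcal/mol: a change of 0.9 kcal/mol. Within the class (128 counted pairs from 93 reactions), the median shift of a reaction energy is 0.7 kcal/mol in size, the median change of a difference 1.3 kcal/mol; eight in ten differences change by 2.0 kcal/mol or less; of 103 pairs with a lower member in electronic energy, that member is still the lower in free energy in 96, the other one in none, and the call is too close in 7; this pair is one of the pairs counted for the class. Looking ahead to the next pair of this class, take the difference as it stands in electronic energy and use that value in free energy: eight pairs out of ten stay within 2.0 kcal/mol; the ranking is kept in 96 of 103 ranked pairs; for a single reaction energy the median shift, 0.7 kcal/mol, is not above the 1.3 kcal/mol by which a difference changes; the accuracy of the harmonic treatment is not what these counts test. Held against that rule, this pair's difference changes by 0.9 kcal/mol, within the rule's 2.0 kcal/mol; in electronic energy as in free energy, the lower reaction energy belongs to the cyanomethyl member.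

How often such an estimate holds was counted on some computed cases of the class; for further cases it may hold less often.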